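`[CH2:2]=[CH:8][CH:4]=[CH2:7].O=C1C=C(Cl)C(=O)[CH:5]=[CH:1]1`

Let us start with the bonds. C2-C1 forms and C7-C5 forms; these are the two new bonds between the molecules. Within the diene `[CH2:2]=[CH:8][CH:4]=[CH2:7]`, C2-C8 drops to a single bond, C4-C7 drops to a single bond, and C8-C4 rises to a double bond. In the quinone `O=C1[CH:1]=[CH:5]C(=O)C(Cl)=C1`, C1-C5 drops to a single bond. We write the whole thing out with labels as `[CH2:2]=[CH:8][CH:4]=[CH2:7].O=C1C=C(Cl)C(=O)[CH:5]=[CH:1]1>>O=C1C=C(Cl)C(=O)[C@@H:5]2[CH2:7][CH:4]=[CH:8][CH2:2][C@H:1]12`, and the product is `O=C1C=C(Cl)C(=O)[C@@H]2CC=CC[C@H]12`.

Now look at where things sit. The quinone ring carries two carbonyl groups and two ring double bonds. One of these double bonds bears the chlorine; the one that reacts, C1-C5, bears only hydrogens. C1 and C5 each stand next to a carbonyl carbon. The diene brings its two methylene ends, C2 and C7, to these two carbons. At the saddle point the reacting atoms form a ring of six atoms, and the approach is endo. The geometries, the saddle point's and those of the minima on both sides, come from an optimisation at B3LYP-D3(BJ)/def2-SVP in the gas phase; every other level we discuss is a single point on these structures.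

What do we want to know? How high is the barrier, and how does that number depend on the level at which we evaluate it? What does the change of basis set alone do, and what happens when the other level comes in? Before any energy goes on the board, we fix our convention: unless something else is named, an energy here is an electronic energy at B3LYP-D3(BJ)/def2-SVP in the gas phase, and a barrier is counted from the separated molecules.

We take the shifts before the barriers, keeping the geometry's own level as the starting point each time. For the change that keeps the same functional name, the calculation finds that in electronic energy in the gas phase, the change from B3LYP-D3(BJ)/def2-SVP to B3LYP-D3(BJ)/def2-TZVP//B3LYP-D3(BJ)/def2-SVP raises the barrier, counted from the separated molecules, by 3.6 kcal/mol. For the remaining level, in electronic energy in the gas phase, the change from B3LYP-D3(BJ)/def2-SVP to ωB97X-D/def2-TZVP//B3LYP-D3(BJ)/def2-SVP raises the barrier, counted from the separated molecules, by 7.8 kcal/mol.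

With the shifts on the board, we write the barriers beside them in the same order of levels: on the geometries optimised at B3LYP-D3(BJ)/def2-SVP, the saddle point's and those of the minima on both sides, the barrier in electronic energy above the separated molecules in the gas phase comes to 6.0 kcal/mol at B3LYP-D3(BJ)/def2-SVP, 9.6 kcal/mol at B3LYP-D3(BJ)/def2-TZVP and 13.8 kcal/mol at ωB97X-D/def2-TZVP.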